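What can be read off the drawing alone? The reactant `[H]/[N:5]=[C:7](\[CH3:3])[N:8]=[C:4](C)[CH3:6]` has two carbon-nitrogen double bonds joined through N8. C7 carries a methyl group and an imine nitrogen with one hydrogen; C4 carries two methyl groups. The reacting atoms are therefore surrounded by methyl groups on both carbons, with one nitrogen-bound hydrogen at the end of the chain.

Two channels are told from this same reactant. Channel 2 is written `[H]/N=[C:7](/[N:8]=[C:4](C)[CH3:6])[CH3:3]>>[CH4:3].C[C:4]([N:8]=[C:7]=N)=[CH2:6]`. Here the methyl carbon C3 sits on C7, and H6 sits on C6, a methyl carbon on C4. C3-H6 forms, C6-H6 breaks and C3-C7 breaks. The products are methane, `C`, and `C=C(C)N=C=N`. The reacting atoms form a ring of six atoms at the transition state.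

Channel 1 is written `[H]/[N:5]=[C:7](\C)[N:8]=[C:4](C)[CH3:6]>>C[C-:4]=[N+:8]=[C:7](C)[NH:5][CH3:6]`. Here the methyl carbon C6 is bonded to C4 in the reactant and to the imine nitrogen N5 in the product. C6-N5 forms and C6-C4 breaks. The product is one molecule, `C[C-:4]=[N+:8]=[C:7](C)[NH:5][CH3:6]`, drawn with a negative formal charge on C4 and a positive one on N8. The reacting atoms form a ring of five atoms at the transition state.

What has to be known? How far has each changing bond come at its saddle point? How evenly do the bonds change? How high is each barrier, and what does each product side cost?

Before any share of a bond's change is named, its meaning must be fixed: the bond orders are of Wiberg's kind, in the IAO basis, at B3LYP-D3(BJ)/def2-SVP on the data set's geometries.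

Take channel 2. On the bond to the departing methyl carbon: C3-C7 has made 65% of its change in bond order at the transition state of channel 2. On the two bonds to the hydrogen: C3-H6 has made 39% of its change in bond order, and C6-H6 has made 45% of its change in bond order. How do these stand against the carbon-carbon bond? At the transition state of channel 2, C3-H6 is less advanced than C3-C7, and at the transition state of channel 2, C3-C7 is further along than C6-H6. Over the set, the three forming and breaking bonds have made 49% of their change in bond order on average at the transition state of channel 2.

Now channel 1, with its two bonds to the methyl carbon: C6-N5 has made 48% of its change in bond order at the transition state of channel 1, and C6-C4 has made 60% of its change in bond order. Over the pair, the two forming and breaking bonds have made 54% of their change in bond order on average.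

Where does that place the two saddle points? The calculation finds that the transition state is central in both channels. How evenly do the bonds change in each? On that measure, the synchronicity at the transition state of channel 1, 0.89, and that at the transition state of channel 2, 0.84, are about the same.

Now the energies, and a sceptic asks what kind they are: the level is B3LYP-D3/TZVP in the gas phase and the energies are given in electronic energy, unless something else is named; a barrier is counted from the reactant as the data set optimised it on its own. The energies are the RGD1 data set's own, at B3LYP-D3/TZVP; the set assigned each saddle point to its reaction with a trained classifier and reports no path followed from any of them at a DFT level; bond orders and charges are ours, at B3LYP-D3(BJ)/def2-SVP on the data set's geometries.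

What does each product side cost? Computed for the two sides, the reaction energy in electronic energy at B3LYP-D3/TZVP in the gas phase (between the molecules of the two sides, each as the data set optimised it on its own) on channel 2, 16.7 kcal/mol, is lower than that on channel 1, 42.3 kcal/mol.

How high are the two barriers? In the calculation, from channel 1 to channel 2 the barrier in electronic energy at B3LYP-D3/TZVP in the gas phase (above the reactant as the data set optimised it on its own) goes down by 18.5 kcal/mol, from 92.7 kcal/mol to 74.2 kcal/mol.

What may be said of the outcome? No winner is named among these channels: the data set holds further channels from this reactant that are not told here.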